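I start from what is drawn: `FC(F)(F)c1ccc([C@H:7]([CH:3]=[CH2:4])[O:8][C:2]#[N:1])cc1>>FC(F)(F)c1ccc(/[CH:7]=[CH:3]\[CH2:4][N:1]=[C:2]=[O:8])cc1`. C7 carries the aryl ring with its trifluoromethyl group. C7 also carries the vinyl group of C3 and C4, and O8. O8 bears the cyano group of C2 and N1. On the right, N1 sits on C4, C2 links N1 and O8, and the alkene between C7 and C3 is cis and bonded to the ring.

As drawn, from left to right, this step is a [3,3]-sigmatropic rearrangement of an allylic cyanate or thiocyanate to an isocyanate or isothiocyanate.

N1-C4 forms and O8-C7 breaks. C3-C4 drops to a single bond. C7-C3 rises to a double bond, and so does C2-O8. At the transition state the reacting atoms form a ring of six atoms.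

How high should the climb be? The forecaster reasoned that bond making and bond breaking would happen together around that ring, with no high-energy intermediate involved. It reasoned that the aryl ring would stabilise the partial positive character at C7 as O8 departed. It also expected the ring to begin conjugating with the emerging double bond. The barrier should therefore sit below that of a plain hydrocarbon rearrangement.

And the end point? The forecaster argued that the isocyanate arrangement would be much more stable than the cyanate arrangement. It reasoned that carbon would gain two strong cumulated double bonds in place of a triple bond and a weaker single bond to oxygen. It expected a further gain from conjugation of the new double bond with the ring. The cis geometry should give a little of that back. The reaction should run downhill.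

Time for a number. What follows is electronic energy at ωB97M-V/def2-TZVP on geometries from B3LYP-D3(BJ)/def2-SVP in the gas phase, with each barrier counted from the minimum at the reactant end of the path, wherever nothing else is named. The calculation gives an 18.1 kcal/mol barrier at ωB97M-V/def2-TZVP//B3LYP-D3(BJ)/def2-SVP in the gas phase, in electronic energy, above the minimum at the reactant end of the path. The blind forecast of 18.0 kcal/mol for the barrier in electronic energy above the minimum at the reactant end of the path at ωB97M-V/def2-TZVP//B3LYP-D3(BJ)/def2-SVP in the gas phase turned out 0.1 kcal/mol too low, which counts as a hit.

Now I keep the saddle point and change the kind of energy. I start with a 17.1 kcal/mol barrier at ωB97M-V/def2-TZVP//B3LYP-D3(BJ)/def2-SVP in the gas phase, in electronic energy with zero-point energy, above the minimum at the reactant end of the path. Next I write down a 16.8 kcal/mol barrier at ωB97M-V/def2-TZVP//B3LYP-D3(BJ)/def2-SVP in the gas phase, in enthalpy, above the minimum at the reactant end of the path. Then I note a 17.7 kcal/mol barrier at ωB97M-V/def2-TZVP//B3LYP-D3(BJ)/def2-SVP in the gas phase, in free energy (harmonic, 1 atm), above the minimum at the reactant end of the path. The low modes are the next thing to treat, and I find a 17.6 kcal/mol barrier at ωB97M-V/def2-TZVP//B3LYP-D3(BJ)/def2-SVP in the gas phase, in free energy (low modes after Grimme, 1 atm), above the minimum at the reactant end of the path.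

The standard state of a dissolved species is a fixed concentration, the same for every species, to which its free energy refers. So I change that reference. I get a 17.7 kcal/mol barrier at ωB97M-V/def2-TZVP//B3LYP-D3(BJ)/def2-SVP in the gas phase, in free energy (harmonic, 1 M), above the minimum at the reactant end of the path. The last entry of this kind is a 17.6 kcal/mol barrier at ωB97M-V/def2-TZVP//B3LYP-D3(BJ)/def2-SVP in the gas phase, in free energy (low modes after Grimme, 1 M), above the minimum at the reactant end of the path.

Now I hold the geometries and change the level. With the saddle point and the minima on both sides kept as optimised at B3LYP-D3(BJ)/def2-SVP, the barrier in electronic energy above the minimum at the reactant end of the path in the gas phase comes to 12.4 kcal/mol at B3LYP-D3(BJ)/def2-SVP, 11.1 kcal/mol at B3LYP-D3(BJ)/6-31G(d), 20.0 kcal/mol at M06-2X/def2-TZVP and 18.1 kcal/mol at ωB97M-V/def2-TZVP. I compare each with the geometry's own level. Set against B3LYP-D3(BJ)/def2-SVP, B3LYP-D3(BJ)/6-31G(d)//B3LYP-D3(BJ)/def2-SVP lowers the barrier, counted from the minimum at the reactant end of the path, by 1.3 kcal/mol; both barriers are in electronic energy in the gas phase. Set against B3LYP-D3(BJ)/def2-SVP, M06-2X/def2-TZVP//B3LYP-D3(BJ)/def2-SVP raises the barrier, counted from the minimum at the reactant end of the path, by 7.6 kcal/mol; both barriers are in electronic energy in the gas phase.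

Last comes the solvent, one at a time, by two models each. Going from the gas phase to a conductor-like polarizable continuum model of toluene at B3LYP-D3(BJ)/def2-SVP, in electronic energy, moves the barrier, counted from the minimum at the reactant end of the path, by 1.0 kcal/mol: the two values count as about the same. Going from the gas phase to the SMD (solvation model based on density) continuum model of toluene at B3LYP-D3(BJ)/def2-SVP, in electronic energy, lowers the barrier, counted from the minimum at the reactant end of the path, by 1.5 kcal/mol. Then the other solvent. Going from the gas phase to a conductor-like polarizable continuum model of acetonitrile at B3LYP-D3(BJ)/def2-SVP, in electronic energy, lowers the barrier, counted from the minimum at the reactant end of the path, by 2.0 kcal/mol. Going from the gas phase to the SMD (solvation model based on density) continuum model of acetonitrile at B3LYP-D3(BJ)/def2-SVP, in electronic energy, lowers the barrier, counted from the minimum at the reactant end of the path, by 2.6 kcal/mol.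

Where does the step lead? I arrive at a reaction energy of -27.5 kcal/mol at ωB97M-V/def2-TZVP//B3LYP-D3(BJ)/def2-SVP in the gas phase, in electronic energy, between the minima at the two ends of the path. The blind forecast of -25.0 kcal/mol for the reaction energy in electronic energy between the minima at the two ends of the path at ωB97M-V/def2-TZVP//B3LYP-D3(BJ)/def2-SVP in the gas phase turned out 2.5 kcal/mol too high. I also find a reaction energy of -32.9 kcal/mol at B3LYP-D3(BJ)/def2-SVP in the gas phase, in electronic energy, between the minima at the two ends of the path.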